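The bonds to be made and broken go by their atom labels, and they can be read off the drawn reaction: `CC(=O)[C@@H:3](C)[CH2:7][N+:5](C)(C)[O-:4]>>CC(=O)[C:3](C)=[CH2:7].C[N:5](C)[OH:4]`. As drawn, from left to right, this step is a Cope elimination.

The reactant is one molecule, `CC(=O)[C@@H:3](C)[CH2:7][N+:5](C)(C)[O-:4]`, an amine oxide. N5 carries a formal positive charge and bears two methyl groups, the methylene carbon C7 and O4. O4 carries the formal negative charge and is bonded to N5 alone. C7 links N5 to C3. C3 is the stereocentre of the molecule as drawn, and it bears H3, a methyl group, an acetyl group and C7. The chain of atoms from O4 to H3 runs through N5, C7 and C3. The carbonyl group of the acetyl unit stands beside C3 and has no bond on the list of changes.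

Four bonds change in this step. H3-C3 breaks and H3-O4 forms, which hands H3 from carbon to oxygen. C7-N5 breaks, and this splits the one molecule into two. C3-C7 rises to a double bond. In the transition state of this step, the carbonyl group of the acetyl unit is s-cis to the forming C3-C7 double bond.

Both products are neutral. The first, `[CH2:7]=[C:3](C)C(C)=O`, has the new C3-C7 double bond: C3 now bears the methyl and acetyl groups with no hydrogen, C7 is a methylene end, and the stereocentre is gone. The second, `C[N:5](C)[OH:4]`, is a hydroxylamine: O4 now bears the former H3, and N5 keeps its two methyl groups as a neutral nitrogen.

In this class one molecule passes through the saddle point; level, geometries and harmonic frequencies: B3LYP-D3(BJ)/def2-SVP, gas phase; both barriers count from the reactant at its lowest located minimum. Zero-point energy is what a molecule's vibrations keep at absolute zero; a barrier takes in its change from starting point to saddle point. This reaction's barrier: 9.5 kcal/mol in electronic energy, 5.8 kcal/mol with zero-point energy; the correction is -3.7 kcal/mol. Over 63 counted reactions of the class: a median of -4.3 kcal/mol, -4.8 kcal/mol to -3.5 kcal/mol for four in five. Taking 4.3 kcal/mol off the electronic barrier of each of these reactions gave the one with zero-point energy to within 0.8 kcal/mol in at least four cases in five: the margin to keep. For this reaction the median correction gives 5.2 kcal/mol, the computed barrier 5.8 kcal/mol: a gap of 0.6 kcal/mol, inside the margin.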